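What is the barrier of the step `C/[CH:3]=[CH:2]/N.[H]/N=[C:6](/C)[NH2:4]>>[H]/N=[C:6](/C)[C@H:3](C)[CH:2](N)[NH2:4]` in each of two kinds of calculation, where does it stand among its like, and what is to be allowed for on a next step of the class?

C6-C3 and N4-C2 form, C6-N4 breaks, and C2-C3 drops to a single bond. What changes in this step is this: a carbon-carbon bond forms, a carbon-nitrogen bond forms, a carbon-nitrogen bond breaks and a carbon-carbon double bond becomes a single bond; the class of this step holds steps that start from two molecules, taken from a public data set and computed anew, that share one pattern of such changes with it. For the class it counts which bonds change and which of them share an atom, nothing else in the molecules; no member has more than 10 non-hydrogen atoms.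

The first molecule is an aminopropene, drawn trans: C2 bears an amino group and one hydrogen, and C3 bears a methyl group and one hydrogen. The second molecule is acetamidine: C6 bears a methyl group, an imino group with its one hydrogen, and the amino nitrogen N4 with its two hydrogens. N4 passes from C6 to C2, and the reacting atoms C6, C3, C2 and N4 form a ring of four atoms at the saddle point. In the product, C6 bears C3 in the place of N4, beside its methyl and imino groups. C2 now bears two amino groups and one hydrogen. C3, a stereocentre as drawn, bears C6, C2, its methyl group and one hydrogen.

Counted from the separated molecules: electronic energies, gas phase, geometries from B3LYP-D3(BJ)/def2-SVP throughout. From B3LYP-D3(BJ)/def2-SVP to ωB97M-V/def2-TZVP this step's barrier goes from 53.3 kcal/mol to 55.7 kcal/mol: by +2.4 kcal/mol. Of its class 217 steps are computed alike: for them that move has a median of +3.7 kcal/mol, and eight of ten lie between +2.1 kcal/mol and +5.5 kcal/mol: this step lies inside that span. For a next step of this class computed alike, add the class's median to its barrier at B3LYP-D3(BJ)/def2-SVP and allow 1.8 kcal/mol either way for the barrier at ωB97M-V/def2-TZVP: of the steps counted, eight of ten or more bear that out. This step's own barriers, 53.3 kcal/mol at B3LYP-D3(BJ)/def2-SVP and 55.7 kcal/mol at ωB97M-V/def2-TZVP, differ by 2.4 kcal/mol; the class's median added gives a sum of 57.0 kcal/mol, 1.3 kcal/mol away: within the allowance. This step is one of the 217 steps counted.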